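`CC(C)O[C@@H:8]1[C:7](C)=[CH:3][S:4]1`

Both reactions open one and the same kind of ring. It has four members, S4, C3, C7 and C8, with a double bond between C3 and C7 and a methyl group on C7. In each case S4-C8 breaks, S4-C3 rises to a double bond, C7-C8 rises to a double bond, and C3-C7 drops to a single bond; the ring becomes an open chain that ends in a carbon-sulfur double bond. The isopropoxy member runs as `CC(C)O[C@@H:8]1[C:7](C)=[CH:3][S:4]1>>CC(C)O/[CH:8]=[C:7](\C)[CH:3]=[S:4]`. The cyclopropyl member runs as `C[C:7]1=[CH:3][S:4][C@H:8]1C1CC1>>C/[C:7]([CH:3]=[S:4])=[CH:8]\C1CC1`.

One thing differs: the group on C8. In the isopropoxy member, C8 is bonded to an oxygen atom that carries the isopropyl group; in the cyclopropyl member, C8 is bonded to a carbon atom of a three-membered ring. C8 is one of the two atoms of the breaking bond, and in the product it carries the double bond to C7. The change thus sits on an atom that loses a bond. What does this exchange do to the height of the barrier? Does the breaking bond reach a different length at the transition state? Does the transition state move along the path? And where does each step end?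

What follows is electronic energy at ωB97M-V/def2-TZVP on geometries from B3LYP-D3(BJ)/def2-SVP in the gas phase, with each barrier counted from the reactant at its lowest located minimum, wherever nothing else is named. Going from the isopropoxy member to the cyclopropyl member raises the barrier in electronic energy above the reactant at its lowest located minimum at ωB97M-V/def2-TZVP//B3LYP-D3(BJ)/def2-SVP in the gas phase by 11.2 kcal/mol, from 14.4 kcal/mol to 25.6 kcal/mol.

The transition states of the two members are the next thing to look at. The bond to examine is S4-C8, the one drawn as breaking, with the varied group at its C8 end. S4-C8 at the transition state of the isopropoxy member, 2.47 Å, and that bond at the transition state of the cyclopropyl member, 2.48 Å, are about the same.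

The place of the saddle point between reactant and product comes next. Bond orders are Wiberg bond orders in the IAO basis, at B3LYP-D3(BJ)/def2-SVP. Along the path, the transition state is central in both members.

The products differ in the same place as the reactants: each is an open chain with the group on C8, now doubly bonded to C7, and a carbon-sulfur double bond at the other end. How each step ends is read from the energy between reactant and product. The reaction energy in electronic energy between the reactant and the product, each at its lowest located minimum at ωB97M-V/def2-TZVP//B3LYP-D3(BJ)/def2-SVP in the gas phase for the isopropoxy member, -9.6 kcal/mol, is lower than that for the cyclopropyl member, -4.6 kcal/mol.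

The two barriers can be read once again, from the method that supplied the geometries. The barrier in electronic energy above the reactant at its lowest located minimum at B3LYP-D3(BJ)/def2-SVP in the gas phase for the isopropoxy member, 8.8 kcal/mol, is lower than that for the cyclopropyl member, 19.5 kcal/mol.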